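A ring of five atoms at the saddle point carries every bond change of this step. The reaction as drawn is `Clc1ccccc1[S@@:8](=[O:9])[S:3][CH:7]1CCCC1>>Clc1ccccc1[S:8][OH:9].C1CC[C:7](=[S:3])C1`. The step drawn here, read from left to right, is a syn elimination of a thiosulfinate over five centres, giving a thiocarbonyl compound and a sulfenic acid.

Start with the reactant, a single neutral molecule with two sulfur atoms bonded to each other. S8 is the sulfur that bears the oxygen: O9 is drawn on it with a double bond, a benzene ring sits on it as well, and S8 is drawn as a stereocentre with a defined hand. The benzene ring carries a chlorine on the carbon next to the one bonded to S8. S3 is the plain sulfur, with two single bonds, one to S8 and one to C7. C7 belongs to a saturated five-membered carbon ring and bears H7, its one hydrogen. The chain from O9 to H7 in the reactant runs over S8, S3 and C7.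

Now the changes. H7 passes from carbon to oxygen: H7-C7 breaks and H7-O9 forms. In the same step S3-S8 breaks, and the molecule comes apart into two. C7-S3 rises to a double bond, and S8-O9 drops to a single bond. The two products are the sulfenic acid `[OH:9][S:8]c1ccccc1Cl`, with a new oxygen-hydrogen group on S8, and the thiocarbonyl compound `[S:3]=[C:7]1CCCC1`, whose ring carbon C7 now bears S3 as its thiocarbonyl sulfur.

Both barriers count from the reactant at its lowest located minimum, at B3LYP-D3(BJ)/def2-SVP, with geometries and harmonic frequencies of that level, as an ideal gas at 298.15 K and 1 atm; in this class one molecule passes through the saddle point. A free energy of activation holds more than the electronic barrier: the changes in zero-point energy and thermal enthalpy, and the entropy change times minus the temperature. This step shows 15.6 kcal/mol as electronic barrier and 12.3 kcal/mol in free energy, hence a correction of -3.3 kcal/mol. -3.2 kcal/mol is the median correction over 96 of the class's steps, and -4.1 kcal/mol to -2.8 kcal/mol holds four in five of them; the step told here lies inside that range. Take 3.2 kcal/mol off a further step's electronic barrier to estimate its barrier in free energy; of the class's counted steps at least four in five lay within the margin, 0.9 kcal/mol. Checked on this step itself: 12.4 kcal/mol from the rule, 12.3 kcal/mol from the calculation, a distance of 0.1 kcal/mol, inside the margin. Oxidised sulfur needs a larger basis than def2-SVP. On the same geometries the more reliable ωB97M-V/def2-TZVP gives this step an electronic barrier of 27.9 kcal/mol.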